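`COc1ccccc1[C:5]1=[CH:8][CH:4]=[CH:3][C@:6]1(C)[CH:1]=O`

The bond to make is C1-C3. The bond to break is C1-C6. The labelled reaction places them: `COc1ccccc1[C:5]1=[CH:8][CH:4]=[CH:3][C@:6]1(C)[CH:1]=O>>COc1ccccc1[C:5]1=[C:6](C)[C@@H:3]([CH:1]=O)[CH:4]=[CH:8]1`. The step drawn here, read from left to right, is a [1,5]-sigmatropic shift of an acyl group around a cyclopentadiene ring. In the reactant `COc1ccccc1[C:5]1=[CH:8][CH:4]=[CH:3][C@:6]1(C)[CH:1]=O` the ring holds five carbons: C3, C4, C5, C6 and C8. Two double bonds are drawn in it, one between C5 and C8, the other between C3 and C4. C6 is the one ring atom outside both double bonds. It is a quaternary stereocentre with four carbon neighbours: the ring atoms C3 and C5, a methyl group, and C1. C1 is the carbon of a formyl group, bearing one hydrogen and a doubly bonded oxygen. C5 carries an aryl group, a benzene ring with a methoxy group ortho to the point of attachment. C3, C4 and C8 each bear one hydrogen.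

Reactant and product are isomers: no atom enters or leaves. C1-C6 breaks, and C1-C3 forms at C3, the ring neighbour of C6 that bears a hydrogen. In the same step, C6-C5 rises to a double bond and C4-C8 rises to a double bond, while C3-C4 drops to a single bond and C8-C5 drops to a single bond. No bond of the aryl group or the methyl group stands among those that change. What is new in the product `COc1ccccc1[C:5]1=[C:6](C)[C@@H:3]([CH:1]=O)[CH:4]=[CH:8]1` is the stereocentre at C3, which now bears the formyl group and one hydrogen, while C6 bears the methyl group as its one substituent and lies in a ring double bond.

In this class one molecule passes through the saddle point; level, geometries and harmonic frequencies: B3LYP-D3(BJ)/def2-SVP, gas phase; both barriers count from the reactant at its lowest located minimum. Added here is the change in zero-point energy, the energy that a molecule's vibrations keep even at absolute zero. This reaction's barrier: 15.4 kcal/mol in electronic energy, 14.4 kcal/mol with zero-point energy; the correction is -1.0 kcal/mol. In the 145 reactions counted for this class the median correction is -1.0 kcal/mol, four in five from -1.5 kcal/mol to -0.8 kcal/mol. A margin of 0.5 kcal/mol around the electronic barrier less 1.0 kcal/mol took in at least four in five of these reactions: keep it for a further reaction. 15.4 kcal/mol less 1.0 kcal/mol leaves 14.4 kcal/mol; computed: 14.4 kcal/mol; the gap, 0.0 kcal/mol, lies inside the margin.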